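Start with what hangs on the reacting atoms in `C=C[C:6]#[N+:2][O-:8].C[C:9](C(F)(F)F)=[O:3]>>C=C[C:6]1=[N:2][O:8][C@:9](C)(C(F)(F)F)[O:3]1`. C6 carries a vinyl group and, beyond that, only N2; the carbon-carbon double bond of the vinyl group stands right next to C6 and is drawn unchanged on both sides. C9 carries a methyl group and a trifluoromethyl group, and O3 is double-bonded to it. The step drawn here, read from left to right, is a 1,3-dipolar cycloaddition of a nitrile oxide to a carbonyl group.

Now the nitrile oxide, atom by atom. C6 is triply bonded to N2, N2 bears a formal positive charge, and O8 is singly bonded to N2 and bears a formal negative charge. The chain C6, N2, O8 has C6 and O8 as its ends, and those two ends are the atoms that take up new partners. The ketone offers C9 and O3, joined by the double bond of its carbonyl group. Watch the pairing, it is easy to flip when redrawing this: the carbon end of the nitrile oxide goes to the carbonyl oxygen, and its oxygen end goes to the carbonyl carbon. Two bonds form in the same step: C6-O3 and O8-C9. C6-N2 drops to a double bond, and O3-C9 drops to a single bond. At the saddle point the reacting atoms form a ring of five atoms.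

Neither reactant has a ring as drawn. The product has a five-membered ring of C6, N2, O8, C9 and O3, with a carbon-nitrogen double bond in it. C6 now bears the vinyl group, N2 and O3. C9 now bears four different groups and is drawn as a stereocentre. The formal charges on N2 and O8 are gone.

Geometries from B3LYP-D3(BJ)/def2-SVP; on them electronic energies in the gas phase, barriers from the separated molecules. This step's barrier is 10.3 kcal/mol at M06-2X/def2-TZVP and 7.2 kcal/mol at ωB97M-V/def2-TZVP: it moves by -3.1 kcal/mol. Over 42 steps of the class, computed alike, that change has a median of -3.3 kcal/mol; its middle eight tenths run from -3.6 kcal/mol to -2.8 kcal/mol: this step lies inside that span. The barrier at M06-2X/def2-TZVP with the class's median added came within 0.5 kcal/mol of the barrier at ωB97M-V/def2-TZVP in eight of ten or more of these steps: allow for as much on a next step of the class. For this step too the sum came within the allowance: 7.0 kcal/mol, 0.2 kcal/mol from its barrier at ωB97M-V/def2-TZVP; with nothing added the two barriers lie 3.1 kcal/mol apart; this step is one of the 42 steps counted.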